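In `F[C:8]([CH:6]=[CH2:5])=[CH2:3].FC(F)[CH:9]=[O:1]>>FC(F)[C@H:9]1[CH2:5][CH:6]=[C:8](F)[CH2:3][O:1]1` we have to make two bonds, C5-C9 and C3-O1. Around them the drawing shifts as well: C9-O1 drops to a single bond, C5-C6 and C8-C3 each drop to a single bond, and C6-C8 rises to a double bond.

Now the one change. The diene `[CH2:5]=[CH:6][C:8](=[CH2:3])F` stays as it is, with its fluorine on C8. The partner varies: C9 carries a difluoromethyl group in `[O:1]=[CH:9]C(F)F` and a 3-cyanophenyl group in `N#Cc1cccc([CH:9]=[O:1])c1`. The group therefore sits directly on an atom that gains a bond, and O1 is the next atom along. What does this exchange do to the barrier? Does it show at C5-C9, on the carbon that carries the group, or at C3-O1, one atom further off?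

The barrier comes first. For all the energies on this board, energies are given in electronic energy at ωB97M-V/def2-TZVP//B3LYP-D3(BJ)/def2-SVP in the gas phase and a barrier is counted from the separated molecules, unless something else is named. In the calculation, going from the 3-cyanophenyl member to the difluoromethyl member lowers the barrier in electronic energy above the separated molecules at ωB97M-V/def2-TZVP//B3LYP-D3(BJ)/def2-SVP in the gas phase by 6.4 kcal/mol, from 29.7 kcal/mol to 23.3 kcal/mol.

Next we look at the two saddle points. In each member the reacting atoms form a ring of six atoms, exo. We follow every bond by its change in bond order, and by bond order is meant the Wiberg bond order in the IAO basis, at B3LYP-D3(BJ)/def2-SVP. We begin with C5-C9, on the carbon that carries the group, and with the mean of the two forming bonds. How far have they come? The two members are about the same in the mean share of their change in bond order that the two forming bonds have made and the share of its change in bond order that C5-C9 has made, all at the transition state.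

Then C3-O1, where the oxygen of the former carbonyl meets the methylene end of the diene. How far has this bond come? The share of its change in bond order that C3-O1 has made at the transition state of the difluoromethyl member, 35%, is smaller than that at the transition state of the 3-cyanophenyl member, 43%. And how do the two forming bonds stand against each other in the 3-cyanophenyl member? There, as the calculation has it, at the transition state of the 3-cyanophenyl member, C5-C9 and C3-O1 are about equally far along.

How evenly do the two bonds change in each member? Computed for the pair, the synchronicity at the transition state of the 3-cyanophenyl member, 0.98, is larger than that at the transition state of the difluoromethyl member, 0.86. Where on the path do the saddle points stand? Here the transition state is central in both members.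

Each product holds a ring of six atoms, O1, C3, C8, C6, C5 and C9, with the fluorine on C8. Where does the step end in energy? The reaction energy in electronic energy between the separate, relaxed molecules of the two sides at ωB97M-V/def2-TZVP//B3LYP-D3(BJ)/def2-SVP in the gas phase for the 3-cyanophenyl member, -24.0 kcal/mol, is higher than that for the difluoromethyl member, -32.2 kcal/mol.

We close the board with one more pair of barriers: the barrier in electronic energy above the separated molecules at B3LYP-D3(BJ)/def2-SVP in the gas phase for the 3-cyanophenyl member, 24.1 kcal/mol, is higher than that for the difluoromethyl member, 16.3 kcal/mol.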